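Notes to self on what "the barrier" means for this cycloaddition, `[CH:5]#[N+:1][NH-:7].C[C:9]#[C:3]C#N>>C[c:9]1[nH:7][n:1][cH:5][c:3]1C#N`.

Start with the groups as drawn. In `[CH:5]#[N+:1][NH-:7]` the three reacting atoms stand in a row: C5 carries one hydrogen, N1 in the middle carries the formal positive charge, and N7 carries one hydrogen and the formal negative charge. In `C[C:9]#[C:3]C#N` the triple bond C3-C9 has a methyl group on C9 and a cyano group on C3. The cyano group has a triple bond of its own, but its atoms are unchanged in the product.

In the product `C[c:9]1[nH:7][n:1][cH:5][c:3]1C#N`, C5-C3 forms and N7-C9 forms, so two new bonds join the ends of one molecule to the two alkyne carbons. The methyl carbon ends up next to the nitrogen that bears hydrogen, and the cyano carbon next to C5. At the transition state the reacting atoms form a ring of five atoms.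

Questions to keep open. How high is the saddle point above the two free molecules? And how much does that number depend on the method used to evaluate the same geometries?

Convention for these notes: what follows is electronic energy at ωB97M-V/def2-TZVP on geometries from B3LYP-D3(BJ)/def2-SVP in the gas phase wherever nothing else is named, with each barrier counted from the separated molecules.

For this saddle point the calculation gives a 7.5 kcal/mol barrier in electronic energy above the separated molecules at ωB97M-V/def2-TZVP//B3LYP-D3(BJ)/def2-SVP in the gas phase. That is one way of quoting it.

Now keep the geometries and swap only the method. Side by side, the barrier in electronic energy above the separated molecules in the gas phase, always with the saddle point and the minima on both sides as optimised at B3LYP-D3(BJ)/def2-SVP, comes to 5.6 kcal/mol at B3LYP-D3(BJ)/def2-SVP, 7.4 kcal/mol at B3LYP-D3(BJ)/def2-TZVP, 7.0 kcal/mol at M06-2X/6-311+G(d,p), 7.0 kcal/mol at M06-2X/def2-SVP and 7.5 kcal/mol at ωB97M-V/def2-TZVP.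

Next, each alternative against the method that produced the geometries. Keeping the functional and changing the basis set, in electronic energy in the gas phase, the change from B3LYP-D3(BJ)/def2-SVP to B3LYP-D3(BJ)/def2-TZVP//B3LYP-D3(BJ)/def2-SVP raises the barrier, counted from the separated molecules, by 1.8 kcal/mol. Changing the functional and keeping the basis set, in electronic energy in the gas phase, the change from B3LYP-D3(BJ)/def2-SVP to M06-2X/def2-SVP//B3LYP-D3(BJ)/def2-SVP raises the barrier, counted from the separated molecules, by 1.4 kcal/mol. Changing both, in electronic energy in the gas phase, the change from B3LYP-D3(BJ)/def2-SVP to M06-2X/6-311+G(d,p)//B3LYP-D3(BJ)/def2-SVP raises the barrier, counted from the separated molecules, by 1.4 kcal/mol.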